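`C[S:4]C.CC(C)[C:6](=[O:3])[O:7][OH:9]`

Two methyl groups are all that sit on the sulfur S4, and an isopropyl group sits on C6, the carbon next to the peroxide oxygens, in this reaction as drawn: `C[S:4]C.CC(C)[C:6](=[O:3])[O:7][OH:9]>>C[S:4](C)=[O:9].CC(C)[C:6]([OH:3])=[O:7]`. As drawn, from left to right, this step is an oxidation of a sulfide or thiophene at sulfur by a peracid. The sulfur partner, `C[S:4]C`, is a plain open-chain sulfide with S4 between its two methyl groups. The peracid, `CC(C)[C:6](=[O:3])[O:7][OH:9]`, has C6 doubly bonded to O3 and singly bonded to O7; O7 is joined to O9, and O9 bears H9. Six bonds change. On the sulfur side there is one: the S4-O9 bond forms. O9 is the oxygen that ends up on sulfur; O9-O7 breaks, and O9-H9 breaks as well. H9 ends up on the other oxygen of the acid, where the H9-O3 bond forms. Two further bonds change their order: O7-C6 rises to a double bond and C6-O3 drops to a single bond. The products are `C[S:4](C)=[O:9]`, with S4 now bearing an oxygen beside its two methyl groups, and `CC(C)[C:6]([OH:3])=[O:7]`, whose two oxygens have swapped jobs: O7 is now the carbonyl oxygen and O3 the hydroxyl oxygen. None of the bonds of the methyl groups or the isopropyl group changes. No atom carries a formal charge in any of the four structures, and none of them holds a ring. Geometries from B3LYP-D3(BJ)/def2-SVP; on them electronic energies in the gas phase, barriers from the separated molecules. This step's barrier is 4.5 kcal/mol at B3LYP-D3(BJ)/def2-SVP and 4.1 kcal/mol at B3LYP-D3(BJ)/def2-TZVP: it moves by -0.4 kcal/mol. The 68 steps of its class computed alike show +0.6 kcal/mol in the median for that change, eight of ten between -0.5 kcal/mol and +2.1 kcal/mol: this step lies inside that span. Add the class's median to a barrier at B3LYP-D3(BJ)/def2-SVP: in eight of ten or more of these steps the sum lay within 1.5 kcal/mol of the barrier at B3LYP-D3(BJ)/def2-TZVP; on a next step of the class allow for as much. For this step the sum is 5.1 kcal/mol and the barrier at B3LYP-D3(BJ)/def2-TZVP 4.1 kcal/mol: 1.0 kcal/mol apart, within the allowance; with nothing added the two barriers lie 0.4 kcal/mol apart; this step is itself among the 68 steps counted.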